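The groups next to the metal come first, and the step itself sets them out: `[Pd:5]([C@@H:4]([CH2:6]c1nc2cc(Cl)c(Cl)cc2n1COC(CO)CO)C(OC)=O)([Br:2])<-[C:3]1N(CCN1c1c(C)cc(C)cc1C)c1c(cc(C)cc1C)C>>[PdH:5]<-1(<-[C:3]2N(c3c(cc(cc3C)C)C)CCN2c2c(cc(cc2C)C)C)([Br:2])<-[CH:6](=[CH:4]1C(OC)=O)c1nc2c(cc(c(c2)Cl)Cl)n1COC(CO)CO`

The ligands on Pd5 at the start include a dimesityl imidazolidinylidene carbene and bromide. The remaining group on Pd5 is the alkyl carbon C4, which carries a methyl ester and joins C6, and C6 in turn carries a benzimidazole ring with chlorines on its benzene part. The step is a beta-hydride elimination at palladium. In the drawing Pd5-H6 forms while C6-H6 breaks; C6 joins Pd5 as part of the bound alkene. Structures and energies rest on OrbMol v2, a neural network potential. It is not drawn, but at the start H6 and C6 are already held by Pd5, an agostic contact. At the start C4 stands across Pd5 from C3, at the end the former H6 from Br2, and no rearranged form was examined.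

The forecast was made blind, from the drawing, the kind of step and a note on the starting form, and with no number. The forecaster read the start as an agostic complex in which much of the geometric cost of bringing the hydrogen to the metal was already paid, and so looked for a short slide of H6 from C6 onto Pd5 over a small barrier. The ester on C4 made the metal-carbon bond strong and polar, and the alkene it left behind was electron-poor and a weak donor, and both features pushed the barrier up a little. The carbene opposite C4 counted the other way, weakening that bond and keeping the metal rich enough to accept the hydride. The change from alkyl to flat alkene relieved some of the crowding around the metal, and the benzimidazole conjugated with the new double bond, which helped the product a little. The forecaster then weighed an agostic contact plus a metal-carbon bond against a metal-hydride bond plus a weakly held alkene, and judged the step mildly uphill. An uphill step pointed to a late saddle point, with Pd5-H6 almost fully formed and C6-H6 well stretched.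

The calculation follows the moving hydrogen first. At the outset C6-H6 is 1.23 Å, at the top 1.66 Å, and at the top Pd5-H6 is 1.56 Å, at the finish 1.54 Å. The guess for C6-H6 at the saddle point, 1.48 Å, proved 0.18 Å too short, and the guess for Pd5-H6 at the saddle point, 1.60 Å, proved 0.04 Å too long. The metal keeps its hold on both C4 and C6 along the path. Pd5-C6 passes from 2.26 Å at the outset to 2.20 Å at the top, and Pd5-C4 is 2.14 Å at the top, against 2.05 Å at the outset and 2.23 Å at the finish. C4-C6 passes from 1.47 Å at the outset to 1.41 Å at the top and to 1.36 Å at the finish. Pd5-Br2 goes from 2.43 Å at the outset to 2.49 Å at the top and to 2.53 Å at the finish, while at the outset Pd5-C3 is 2.05 Å, at the top 2.02 Å, at the finish 1.98 Å. The bound alkene ends with its two groups on opposite sides of the double bond.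

OrbMol v2 imitates ωB97M-V/def2-TZVPD, and a small network taught at this level on like steps corrected its electronic energies. Electronic energies include no zero-point energy, and a hydrogen moves in this step. The measure is gas-phase electronic energy, from the starting form. The step climbs over a barrier of 2.9 kcal/mol. The barrier rests on a single initial conformer. The forecast of 6.0 kcal/mol for the barrier proved 3.1 kcal/mol too high. The second minimum sits 1.4 kcal/mol below the first. For the end minus the start the guess was 4.0 kcal/mol, 5.4 kcal/mol too high. In one direction, forward or back, the barrier is near the error of the method.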